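Bonds form and break at the acetyl group of an azirine in this step, `CC1=N[C@@]1(/N=N/c1ccccc1C)[C:4](C)=[O:1].[IrH+:6]<-1<-2<-3<-45(<-[NH2:5]CC[N:3]5S(c5ccc(C)cc5)(=O)=O)<-[cH]5[cH]1[cH]4[cH-]2[cH]35>>CC1=N[C@@]1(/N=N/c1ccccc1C)[C@H:4](C)[OH:1].[Ir+:6]<-1<-2<-3<-45(<-[cH]6[cH]1[cH]4[cH]2[cH-]63)[NH:5]CC[N:3]5S(=O)(c1ccc(C)cc1)=O`: as the drawing has it, C4-H6 and O1-H5 form, and Ir6-H6 and N5-H5 break. In kind, the step is a transfer of two hydrogens, one from iridium and one from nitrogen, to a carbonyl group. On the partner that supplies the hydrogens, in the starting complex Ir6 holds cyclopentadienyl and a tosylated ethylenediamine, and the charges drawn on the metal and on its ring cancel, and the complex is neutral. Both geometries and energies were obtained with a neural network potential named OrbMol v2. The tosyl group sits on N3, a carbon chain joins N3 to N5, and both nitrogens are bonded to Ir6, which closes a chelate ring around the metal. N5 carries H5 and Ir6 carries H6. The acetyl carbon C4 is attached to a ring carbon of the azirine, and that ring carbon also bears an azo link to a methylphenyl group. In the final drawing C4 carries O1, the former H6, a methyl group and the azirine, making the ketone an alcohol, while N5 and Ir6 have given up their hydrogens. The two molecules form a single complex at the start and at the end.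

The drawing leaves the timing open. Does the hydride reach C4 before the proton reaches O1, and how far has each hydrogen travelled at the saddle point? The hydride still bridges metal and carbon at the transition state, nearer to carbon, while the proton is on the move. Ir6-H6 is 1.58 Å in the first minimum and 1.85 Å at the saddle, and at the transition state C4-H6 is 1.22 Å, in the second minimum 1.10 Å. N5-H5 goes from 1.02 Å in the first minimum to 1.24 Å at the saddle, and O1-H5 is 0.97 Å in the second minimum. No length is given for O1-H5 in the transition structure, where the method is less sure. The angle Ir6-H6-C4 is 146° at the saddle point, and the angle N5-H5-O1 is 163° in the transition structure.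

What happens to the carbonyl link and to the links from the metal to the diamine? In the first minimum O1-C4 is 1.21 Å, at the saddle point 1.33 Å, in the second minimum 1.41 Å. In the first minimum Ir6-N5 is 2.14 Å, at the saddle point 2.08 Å, in the second minimum 1.92 Å, and in the first minimum Ir6-N3 is 2.11 Å, at the saddle point 2.07 Å, in the second minimum 2.04 Å.

What does the passage cost? OrbMol v2 aims to copy ωB97M-V/def2-TZVPD, and a small network trained at this level on similar steps corrected its electronic energies. The electronic energies contain no zero-point energy, while a hydrogen moves in this step. The scale is gas-phase electronic energy, from the first minimum. The step has an activation barrier of 21.9 kcal/mol. The start is one located arrangement of the partners, in one conformer, which need not be the lowest. Counted from the start, the final form is 4.4 kcal/mol higher.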